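In `N#CC[N:5]=[N+:6]=[N-:4].CC(C)(C)[CH:2]=[CH2:3]>>CC(C)(C)[C@H:2]1[N:5](CC#N)[N:6]=[N:4][CH2:3]1` two bonds have to be made, N5-C2 and N4-C3, and no bond is broken outright. N5-N6 drops to a single bond, and C2-C3 drops to a single bond. N6-N4 is drawn as a double bond on both sides of the arrow.

The step drawn here, read from left to right, is a 1,3-dipolar cycloaddition of an azide to an alkene.

What are the two molecules? The azide, `N#CC[N:5]=[N+:6]=[N-:4]`, is cyanomethyl azide: a chain of three nitrogens, with N6 in the middle, N5 bonded to carbon and N4 at the open end. As drawn, N6 carries a formal positive charge and N4 a formal negative charge. The alkene, `[CH2:3]=[CH:2]C(C)(C)C`, has its double bond C2-C3 at the end of the molecule.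

What sits at the reacting atoms? N5 bears a methylene group, and the cyano group is attached to that methylene carbon. N6 and N4 bear no substituent. C2 bears one hydrogen and a tert-butyl group, whose quaternary carbon is bonded directly to C2. C3 is a methylene end with two hydrogens.

Which end of the azide meets which end of the alkene? N5, the substituted nitrogen, bonds to C2, the substituted carbon. N4, the unsubstituted end of the azide, bonds to C3, the unsubstituted end of the alkene. In the product the cyanomethyl group on N5 and the tert-butyl group on C2 therefore stand on neighbouring ring atoms.

What does the product look like? In `CC(C)(C)[C@@H:2]1[CH2:3][N:4]=[N:6][N:5]1CC#N` a ring of five atoms runs C2, N5, N6, N4, C3 and back to C2. As drawn, it holds one double bond, between N6 and N4, and all its other ring bonds are single. The formal charges of the azide are gone. C2 is now a stereocentre, with four different neighbours: hydrogen, the tert-butyl group, N5 and C3.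

What do the reacting atoms form at the saddle point? There N5, N6, N4, C3 and C2 form a ring of five atoms.

Energies are electronic, at B3LYP-D3(BJ)/def2-SVP in the gas phase, counted from the complex of the two partners; how far a bond has come means the share made of its change in Wiberg bond order between the path's two ends. 16.1 kcal/mol up to the saddle point, -25.8 kcal/mol from end to end of the path. The saddle point in numbers: N5-C2 2.25 Å (bond order 0.28) and N4-C3 2.06 Å (bond order 0.41).

At the saddle point the two forming bonds have come 35% of their way on the mean; its class, 434 steps computed alike, has a median of 35%, with eight of ten from 26% to 39%: this step lies inside that span. Up to a reaction energy of -21.0 kcal/mol, their median, these steps make up the more downhill half, with saddle points at a median of 34%; the other half at 37%: in this class the bonds have come less far at the saddle points of the more downhill steps; this step is of the more downhill half. Its class beside two others computed alike, in the order of their median reaction energies; each gives that median and the median of how far the bonds have come at the saddle points: an epoxidation of an alkene by a peracid (the Prilezhaev reaction), 120 steps: -52.6 kcal/mol, 28%; this step's class, 434 steps: -21.0 kcal/mol, 35%; a Chugaev elimination, 42 steps: +2.6 kcal/mol, 45%.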